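In `CC(=O)[C@@H]1C[N:2]([Si:6](C)(C)C)[C:5]1=[O:8]>>CC(=O)[C@@H]1C[N:2]=[C:5]1[O:8][Si:6](C)(C)C` the bonds to make and break are these: Si6-O8 forms and Si6-N2 breaks. The step drawn here, read from left to right, is a 1,3-shift of a silyl group from nitrogen to oxygen. The left-hand structure, `CC(=O)[C@@H]1C[N:2]([Si:6](C)(C)C)[C:5]1=[O:8]`, is a four-membered cyclic amide with a silyl group on its ring nitrogen. Walking round the ring from the nitrogen, the atoms are N2, a methylene carbon, a carbon carrying one hydrogen and an acetyl group, and C5, which is bonded back to N2. C5 is the amide carbonyl carbon, double-bonded to O8 and single-bonded to N2. N2 carries three neighbours: the methylene carbon, C5 and Si6. Si6 in turn carries three methyl groups, so the group on the move is a trimethylsilyl group. The acetyl group brings a second carbonyl into the molecule. It sits on the ring carbon next to C5, and that ring carbon is a stereocentre.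

The right-hand structure, `CC(=O)[C@@H]1C[N:2]=[C:5]1[O:8][Si:6](C)(C)C`, has the same ring skeleton with its bonds rearranged. Si6 now sits on O8, and O8 is attached to C5 as a silyl ether oxygen. N2 has two neighbours left, the methylene carbon and C5, and it carries no substituent outside the ring. Si6-N2 is lost and Si6-O8 is the new bond. N2-C5 rises to a double bond, and C5-O8 drops to a single bond, both in the same step. The double bond at C5 has therefore changed partners, from the exocyclic oxygen to the ring nitrogen.

N2 and O8 are both attached to C5, so Si6 travels between two atoms that share one carbon neighbour. The drawn changes all lie among these four atoms: Si6, N2, C5 and O8. The rest of the molecule stays as it was. The acetyl group and the methylene carbon keep their places, the stereocentre is drawn the same way on both sides, and the three methyl groups stay on Si6. No hydrogen moves. Both structures are neutral and carry no formal charges, and they have the same atoms, so the two are isomers.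

Energies are electronic, at B3LYP-D3(BJ)/def2-SVP in the gas phase, counted from the minimum at the reactant end of the path; how far a bond has come means the share made of its change in Wiberg bond order between the path's two ends. This step's barrier is 41.1 kcal/mol and its reaction energy +14.5 kcal/mol. At the saddle point Si6-O8 measures 2.10 Å (bond order 0.35) and Si6-N2 measures 2.16 Å (bond order 0.40). 50%: so far, on the mean, the two forming and breaking bonds have come at the saddle point; over 46 steps of the class, computed alike, the median is 51%, and the middle eight tenths run from 48% to 55%: this step lies inside that span. Halved at the median of their reaction energies, +9.2 kcal/mol, these steps show a median of 49% at the saddle points of the less uphill half and of 53% in the other half: in this class the bonds have come less far at the saddle points of the less uphill steps; this step is of the more uphill half. Three classes, computed alike and ordered by their median reaction energies, each with that median and, behind it, the median of how far the bonds have come at its saddle points: 57 steps of the kind a 1,3-dipolar cycloaddition of an azomethine imine to an alkyne: -58.7 kcal/mol, 24%; 97 steps of the kind a transfer of two hydrogens from an amine borane to a carbonyl group: -15.3 kcal/mol, 38%; this step's own class, 46 steps: +9.2 kcal/mol, 51%.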